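How far along its path does the saddle point lie when this cyclic ketone gives up carbon monoxide, and where does that stand among steps of its class?

Let us start with what the drawing offers, `COC(=O)[C:4]1=[C:6](C2CC2)[CH2:1][C:7](=[O:2])[CH2:8]1>>COC(=O)[C:4]([C:6](C1CC1)=[CH2:1])=[CH2:8].[C-:7]#[O+:2]`, and with the groups at the reacting atoms. C4 carries a methyl ester group, attached through the ester's carbonyl carbon. C6 carries a cyclopropyl group, attached through a ring carbon. C1 and C8 are plain methylene carbons, each with two hydrogens and no substituent. C7 carries nothing beyond O2.

As drawn, from left to right, this step is a cheletropic loss of carbon monoxide from a cyclic ketone to a diene.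

Now walk round the reactant, `COC(=O)[C:4]1=[C:6](C2CC2)[CH2:1][C:7](=[O:2])[CH2:8]1`. It holds a five-membered ring of carbon atoms: from C4 you pass C6, C1, C7 and C8, and then you are back at C4. The ring has one carbon-carbon double bond, C6-C4, and C7 is the ketone carbon, joined to both methylene carbons. The two methylene carbons differ in their neighbours as drawn. C1 is bonded to C6, the carbon with the cyclopropyl group, and C8 is bonded to C4, the carbon with the ester group.

Two bonds break in this step, C1-C7 and C8-C7, and both of them end at C7. No bond forms between atoms that were apart in the reactant. C7 leaves with O2 as carbon monoxide, `[C-:7]#[O+:2]`, drawn with a negative formal charge on carbon and a positive one on oxygen. C7-O2, a double bond in the ketone, is drawn as a triple bond in this small molecule.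

The four remaining ring carbons stay behind as an open chain, C8, C4, C6, C1, in the diene `[CH2:8]=[C:4]([C:6](=[CH2:1])C1CC1)C(=O)OC`. C1-C6 rises to a double bond, C4-C8 rises to a double bond, and C6-C4 drops to a single bond. No hydrogen moves: C1 and C8 become the two terminal methylene ends of the diene, each still with its two hydrogens. The ester group stays on C4 and the cyclopropyl group stays on C6, and these are the two inner carbons of the diene. The five-membered ring is gone, and one molecule has become two.

Counted from the minimum at the reactant end of the path, the energies are electronic, at B3LYP-D3(BJ)/def2-SVP in the gas phase; how far a bond has come is measured by the share made of its change in Wiberg bond order from end to end of the path. This step's barrier is 58.2 kcal/mol and its reaction energy +35.3 kcal/mol. The saddle point has C1-C7 at 2.21 Å (bond order 0.34) and C8-C7 at 2.10 Å (bond order 0.41). There the two breaking bonds have come 61% of their way on the mean; in its class, 333 steps computed alike, the median is 58% and eight of ten lie between 56% and 60%: this step lies at the upper edge of that span, within a point of its end. Up to a reaction energy of +28.4 kcal/mol, their median, these steps make up the less uphill half, with saddle points at a median of 57%; the other half at 58%: within a point of each other: in this class the two halves do not part; this step is of the more uphill half. Three classes, computed alike and ordered by their median reaction energies, each with that median and, behind it, the median of how far the bonds have come at its saddle points: a 1,3-dipolar cycloaddition of a nitrile sulfide to an alkyne, 205 steps: -75.4 kcal/mol, 18%; a hetero-Diels-Alder reaction of a heterodiene with an alkene, 165 steps: -29.0 kcal/mol, 35%; this step's class, 333 steps: +28.4 kcal/mol, 58%. Within 2 points of the median of this step's class: there lie eight of ten or more of its steps, and so much a next step of the class has to allow for. B3LYP-D3(BJ)/def2-SVP puts this step's reaction energy too high: on the same geometries ωB97M-V/def2-TZVP gives +29.5 kcal/mol. At ωB97M-V/def2-TZVP the median reaction energy for this step's class would be about +24 kcal/mol in place of +28.4 kcal/mol. At ωB97M-V/def2-TZVP the median reaction energy for the 1,3-dipolar cycloaddition of a nitrile sulfide to an alkyne would be about -83 kcal/mol in place of -75.4 kcal/mol.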